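What happens to the imine in this step, `C1CCC(/[N:2]=[CH:7]/[CH:6]=[CH:4]\[CH3:8])C1>>C1CCC([NH:2]/[CH:7]=[CH:6]\[CH:4]=[CH2:8])C1`, and how high is the way over?

Let us begin with what the drawing shows. On the left, N2 carries the cyclopentyl ring and is double-bonded to C7. C7 is joined to C6, C6 is double-bonded to C4, and C4 bears the methyl carbon C8. H8 sits on C8. On the right, the former H8 sits on N2, which has the cyclopentyl ring, the former H8 and C7 around it. So H8-N2 forms and H8-C8 breaks. In the same step C8-C4 rises to a double bond, C6-C7 rises to a double bond, C4-C6 drops to a single bond and C7-N2 drops to a single bond.

The step drawn here, read from left to right, is a [1,5] sigmatropic shift of hydrogen from a methyl group, cis to the imine carbon and facing the lone pair of nitrogen, to the nitrogen of a 1-azadiene, giving a dienamine.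

Now, what would one expect from these structures alone? The forecaster pictured H8, C8, C4, C6, C7 and N2 closing into a cycle. It reasoned that the hydrogen would be shared between carbon and nitrogen at the saddle point. Neither bond change should run ahead of the other. The forecaster expected a single stage with no plateau or intermediate-like region. The forecaster judged the overall energy change to be close to neutral, so it expected the transition state near the midpoint. For the barrier, the forecaster reasoned that the ends of the chain would have to bend toward each other. A strong carbon-hydrogen bond would also have to stretch. The forecaster thought that nitrogen as the acceptor would ease this cost somewhat, and it judged the barrier on those grounds.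

Now let us walk along the path. What follows is electronic energy at B3LYP-D3(BJ)/def2-SVP in the gas phase, with each barrier counted from the minimum at the reactant end of the path, wherever nothing else is named. By bond order is meant the Wiberg bond order in the IAO basis.

Watch H8 between C8 and N2: 25% into the stretch of the path in which the bonds change, the electronic energy at B3LYP-D3(BJ)/def2-SVP in the gas phase stands at 18.1 kcal/mol above the minimum at the reactant end of the path; H8-N2 is 1.61 Å long (bond order 0.17), H8-C8 is 1.16 Å long (0.75).

Where does the transition state lie? The transition state comes at 43% of the stretch of the path in which the bonds change. The blind forecast that the transition state would be central holds: the two forming and breaking bonds have made 51% of their change in bond order at the transition state, on average: by that measure (under 40% early, over 60% late) it is central; where it lies on the way, in per cent of the stretch, is another measure.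

On the timing of the two bonds, the blind forecast that the two bonds would change together along the path is left without a verdict here. The forecast that the path would run in one stage holds: the path runs in one stage.

How high is the climb to the transition state? The calculation gives a barrier of 29.5 kcal/mol above the minimum at the reactant end of the path, in electronic energy at ωB97M-V/def2-TZVP//B3LYP-D3(BJ)/def2-SVP in the gas phase. Beside it stands a barrier of 26.3 kcal/mol above the minimum at the reactant end of the path, in electronic energy at B3LYP-D3(BJ)/def2-SVP in the gas phase. The blind forecast of 34.0 kcal/mol for the barrier in electronic energy above the minimum at the reactant end of the path at B3LYP-D3(BJ)/def2-SVP in the gas phase lies 7.7 kcal/mol over the calculated value.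

Back to H8 between C8 and N2 once more: 99% into the stretch of the path in which the bonds change, the electronic energy at B3LYP-D3(BJ)/def2-SVP in the gas phase stands at 9.1 kcal/mol above the minimum at the reactant end of the path; H8-N2 is 1.02 Å long (bond order 0.83), H8-C8 is 1.93 Å long (0.05).

From the point at 99% of that stretch the energy has 6.6 kcal/mol yet to fall to the minimum at the product end of the path. The step has a reaction energy of 2.5 kcal/mol between the minima at the two ends of the path, in electronic energy at B3LYP-D3(BJ)/def2-SVP in the gas phase.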